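How high is the barrier when this carbon radical meets this alkene? I write the step down. `O(C[CH:8]NC(=O)OC(C)(C)C)Cc1cn([C@@H]2O[C@@H]([C@@H](O)[C@@H]([C@H]2O)O)CO)nn1.O=C([CH:2]=[CH2:3])OC>>C(N[C@@H:8]([CH2:3][CH:2]C(OC)=O)COCc1cn(nn1)[C@H]1[C@H](O)[C@@H](O)[C@@H]([C@H](O1)CO)O)(OC(C)(C)C)=O`

What happens here is an attack of a carbon radical on an alkene that carries an acceptor group.

I read the bonds. One bond forms: C8-C3. Nothing breaks. C3-C2 turns into a single bond.

Now the groups. C8 carries one hydrogen, a nitrogen and a methylene group. That nitrogen bears the tert-butoxycarbonyl group. The methylene carries an ether oxygen, and a second methylene links that oxygen to the triazole ring. A triazole nitrogen is bonded to the six-membered sugar ring. On the other partner, C2 carries the ester group. C3 is the methylene end. In the product, C2 is the radical carbon, bonded to the ester carbon.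

Two questions come next. How long is the forming bond at the saddle point? How far has C3-C2 stretched there?

I begin on the reactant side, with C3-C2 measuring 1.33 Å at the path's start. The transition state has a C8-C3 length of 2.26 Å in the transition state, alongside C3-C2 measuring 1.36 Å in the transition state. The product has C8-C3 measuring 1.54 Å at the end of the path, alongside C3-C2 measuring 1.48 Å at the product end of the path.

I turn to the energies now: the scale is gas-phase electronic energy, from the partners' complex.

OrbMol v2 (a neural network potential) gave coordinates and energies.

How high is the climb? The calculation yields a barrier that comes to 5.5 kcal/mol. The barrier is counted from a single arrangement and conformer of the partners, and a lower one is not ruled out.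

Where does the step finish? The computed step comes with a reaction energy that comes to -25.0 kcal/mol between the path's two minima. The potential approximates ωB97M-V with def2-TZVPD.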